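What the forecaster could see was the structures and the bonds that change, along with the level and the medium; what it could not see was any number from the calculation. Let us put the step on the board: `[H]/[N:8]=[C:9](\N[C:3](=C)[CH2:4][NH2:6])C(C)C>>C=[C:3]1N[C:9]1(C(C)C)[NH2:8].[NH:6]=[CH2:4]`. On the left we read `[H]/[N:8]=[C:9](\N[C:3](=C)[CH2:4][NH2:6])C(C)C`. N8 is doubly bonded to C9, C9 carries an isopropyl group, and a further nitrogen links C9 to C3. C3 carries a methylene end and C4, and C4 carries the amino nitrogen N6, which holds H6. On the right we read `C=C1NC1(N)C(C)C` and `C=N`.

Two bonds form and two break. The new bond C9-C3 closes a three-membered ring made of C3, C9 and the linking nitrogen. C4-C3 breaks, N6-H6 breaks and N8-H6 forms. C4-N6 rises to a double bond, and C9-N8 drops to a single bond. Counting around the loop, H6, N6, C4, C3, C9 and N8 form a ring of six atoms at the transition state.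

The forecaster reasoned that closing a three-membered ring would cost a great deal of energy. It also thought of C4-C3 as a strong single bond that would have to go in the same event as N6-H6. It assumed that the transition state would offer only modest help. The forecaster guessed a figure for the barrier on those grounds. It reasoned that a step running toward such a ring should end above the reactant, and it concluded that the transition state should be late. The forecaster pictured C4-C3 as strongly stretched at that point. It expected the hydrogen to be largely across, with N8-H6 close to a formed bond. The forecaster guessed a length for each of those two bonds.

Now we turn to the calculation. The saddle point between the two ends has a single imaginary frequency of 815i cm-1, and the path runs in one stage. Which bonds carry that motion? Of the stretching of the four forming and breaking bonds in the imaginary mode, N6-H6 makes up 63%. On the receiving side, of the stretching of the four forming and breaking bonds in the imaginary mode, N8-H6 makes up 33%. Along the path N6-H6 and N8-H6 change together.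

Let us go through the lengths, starting with the carbon skeleton. For C4-C3 the reactant end has C4-C3 at 1.52 Å at the reactant end of the path, and the saddle point has C4-C3 at 2.34 Å at the transition state. The forecast of 2.15 Å for C4-C3 was 0.19 Å too short.

The hydrogen comes next. The product end has N8-H6 at 1.02 Å at the product end of the path, and the optimised saddle point has N8-H6 at 1.17 Å at the transition state. The forecast of 1.25 Å for N8-H6 was 0.08 Å too long, which counts as a hit. On the side the hydrogen leaves, the reactant end has N6-H6 at 1.02 Å at the reactant end of the path, and the transition state has N6-H6 at 1.44 Å at the transition state. For the ring closure, the transition state has C9-C3 at 1.99 Å, and the product end has C9-C3 at 1.47 Å at the product end of the path.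

How far has each bond come? Here the bond orders are of Wiberg's kind, in the IAO basis and the charges are IAO charges, at B3LYP-D3(BJ)/def2-SVP. We begin with the charges at the two carbons that join. The reactant end shows C3 with a charge of 0.09 e at the reactant end of the path and C9 with a charge of 0.25 e. The transition state shows C3 with a charge of -0.07 e at the transition state and C9 with a charge of 0.31 e.

Now the bond orders on the loop. The bond order of C4-C3 at the transition state, 0.33, and that of N6-H6, 0.33, are about the same. The bond order of C9-C3 at the transition state, 0.35, is smaller than that of N8-H6, 0.57. The two remaining bonds show a bond order of 1.61 for C4-N6 at the transition state and a bond order of 1.43 for C9-N8.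

We can write the progress beside each bond on the board. Take the ring closure on its own: C9-C3 has made 37% of its change in bond order. On the receiving side of the hydrogen, N8-H6 has made 65% of its change in bond order. Then the other two: C4-C3 has made 67% of its change in bond order, and N6-H6 has made 67% of its change in bond order. N8-H6, C4-C3 and N6-H6 are about equally far along at the transition state. Across the set, the four forming and breaking bonds have made 59% of their change in bond order on average at the transition state. The blind forecast that the transition state would be late does not hold: the saddle point is central.

That leaves the energy. Unless something else is named, an energy here is an electronic energy at M06-2X/def2-TZVP on geometries from B3LYP-D3(BJ)/def2-SVP in the gas phase, and a barrier is counted from the minimum at the reactant end of the path. For the whole step we arrive at a reaction energy in electronic energy between the minima at the two ends of the path at M06-2X/def2-TZVP//B3LYP-D3(BJ)/def2-SVP in the gas phase that comes to 39.4 kcal/mol. For the climb to the saddle point, the calculation gives an 83.6 kcal/mol barrier in electronic energy above the minimum at the reactant end of the path at M06-2X/def2-TZVP//B3LYP-D3(BJ)/def2-SVP in the gas phase. The blind forecast of 52.0 kcal/mol for the barrier in electronic energy above the minimum at the reactant end of the path at M06-2X/def2-TZVP//B3LYP-D3(BJ)/def2-SVP in the gas phase was 31.6 kcal/mol too low.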